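I start with the drawing and with what sits on the reacting atoms. The reactant is `C1COC([C@H:4]([CH:2]=[CH2:8])[O:7][C:9]#[N:5])O1`. C4 is the busy centre. It carries one hydrogen, the cyanate oxygen O7, the vinyl carbon C2 and the dioxolane ring. It is a stereocentre as drawn. The dioxolane ring has five atoms, and the ring carbon attached to C4 sits between the two ring oxygens. Next to C4 stands C2, double-bonded to C8, a methylene end. On the other side, O7 is joined to C9, and C9 is triply bonded to N5.

I trace the chain: C8, C2, C4, O7, C9, N5. That is six atoms in a row, with C8 and N5 at its two ends. If those ends meet, a ring closes. I commit to that picture. At the transition state the reacting atoms form a ring of six atoms.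

Now the bookkeeping. N5-C8 forms. O7-C4 breaks. C2-C8 drops to a single bond. C4-C2 rises to a double bond. C9-O7 rises to a double bond. N5-C9 drops to a double bond. The cyanate group ends as an isocyanate group, and nothing in the dioxolane ring changes.

Here is the fork. Both paths start from the same reactant and change the same bonds. They differ in the geometry of the new alkene. One path ends in the E-alkene `O=C=NC/C=C/C1OCCO1`. The other ends in the Z-alkene `O=C=NC/C=C\C1OCCO1`. The dioxolane ring and the isocyanatomethyl group stand trans across the new double bond in the first and cis in the second.

The forecaster pictured the dioxolane ring on C4 as pseudoequatorial or pseudoaxial in the cyclic transition state. It reasoned that the pseudoequatorial placement would lead to the E-alkene and the pseudoaxial placement to the Z-alkene. The forecaster argued that the pseudoaxial ring would lean over the forming chain and raise the energy of that saddle point. The forecaster expected that the E-alkene path would have the lower barrier. It guessed a size for the gap between the two barriers as well.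

What follows is electronic energy at ωB97M-V/def2-TZVP on geometries from B3LYP-D3(BJ)/def2-SVP in the gas phase wherever nothing else is named, with each barrier counted from the reactant at its lowest located minimum. As to the two barriers, the blind forecast that the E-alkene path would have the lower barrier holds: the barrier in electronic energy above the reactant at its lowest located minimum at ωB97M-V/def2-TZVP//B3LYP-D3(BJ)/def2-SVP in the gas phase on the E-alkene path, 18.0 kcal/mol, is lower than that on the Z-alkene path, 19.7 kcal/mol. The blind forecast of 2.2 kcal/mol for the gap by which the E-alkene path would lie below the other, both barriers taken in electronic energy above the reactant at its lowest located minimum at ωB97M-V/def2-TZVP//B3LYP-D3(BJ)/def2-SVP in the gas phase, came out 0.5 kcal/mol too large, which counts as a hit.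

I write the gap down once more as its own line. The barrier in electronic energy above the reactant at its lowest located minimum at ωB97M-V/def2-TZVP//B3LYP-D3(BJ)/def2-SVP in the gas phase of the E-alkene path lies 1.7 kcal/mol below that of the Z-alkene path. I commit to this for the fork: the E-alkene path is favoured over the Z-alkene path, of the paths computed. A second pair of barriers sits beside these: the barrier in electronic energy above the reactant at its lowest located minimum at B3LYP-D3(BJ)/def2-SVP in the gas phase on the Z-alkene path, 14.8 kcal/mol, and that on the E-alkene path, 13.9 kcal/mol, are about the same.

What about the two products? The reaction energy in electronic energy between the separate, relaxed molecules of the two sides at ωB97M-V/def2-TZVP//B3LYP-D3(BJ)/def2-SVP in the gas phase on the Z-alkene path, -26.0 kcal/mol, and that on the E-alkene path, -26.3 kcal/mol, are about the same.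

Now I go to the saddle points, one at a time. By bond order is meant the Wiberg bond order in the IAO basis, by charge the IAO charge, at B3LYP-D3(BJ)/def2-SVP. I take the E-alkene path to begin with. Its optimised structure has N5-C8 at 2.47 Å and O7-C4 at 2.03 Å at the E-alkene transition state. O7-C4 is further along than N5-C8 at the E-alkene transition state, and the E-alkene transition state is early.

Then the Z-alkene path. Its optimised structure has N5-C8 at 2.40 Å and O7-C4 at 2.04 Å at the Z-alkene transition state. O7-C4 is further along than N5-C8 at the Z-alkene transition state, and the Z-alkene transition state is central.

I set the two side by side. The two paths are about the same in the O7-C4 distance, the charge on N5, the charge on O7, the charge on C4 and the charge on C8, all at the transition state. I look at the forming bond once more. N5-C8 at the Z-alkene transition state, 2.40 Å, is shorter than that bond at the E-alkene transition state, 2.47 Å.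

Does the N5-C8 distance at the transition state go along with the barrier here?

In this pair the lower barrier in electronic energy above the reactant at its lowest located minimum at ωB97M-V/def2-TZVP//B3LYP-D3(BJ)/def2-SVP in the gas phase goes with the longer N5-C8 distance at the transition state.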